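Here is the step: `C[C:6]#[N+:7][S-:1].COC[C:3](c1ncco1)=[O:4]>>COC[C@:3]1(c2ncco2)[S:1][N:7]=[C:6](C)[O:4]1`. I start with what the drawing gives me. Partner A is `C[C:6]#[N+:7][S-:1]`, which bears S1, C6 and N7, and partner B is `COC[C:3](=[O:4])c1ncco1`, which bears C3 and O4. C6 carries a methyl group and is triple-bonded to N7. N7 carries the formal positive charge. S1 sits on N7 and carries the formal negative charge. C3 is a carbonyl carbon, and it bears a methoxymethyl group and an oxazole ring.

The step drawn here, read from left to right, is a 1,3-dipolar cycloaddition of a nitrile sulfide to a carbonyl group.

Now I list the changes. Two bonds form: C6-O4 and S1-C3. No bond breaks as drawn. O4-C3 drops to a single bond, and C6-N7 goes from triple to double. The product holds a new five-membered ring.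

I have three open questions. How long are the new bonds at the transition state? How far has each come? Which partner gives electrons?

I take the lengths now. The saddle point has 1.95 Å for C6-O4 and 2.57 Å for S1-C3 at the transition state. For comparison, I set beside them C6-O4 at 1.37 Å at the product end of the path and S1-C3 at 1.89 Å.

Next I need bond orders. The charges are IAO charges and the bond orders are of Wiberg's kind, in the IAO basis. The bond order of C6-O4 at the transition state, 0.31, and that of S1-C3, 0.32, are about the same. The two forming bonds have made 32% of their change in bond order on average at the transition state. The old bonds show a C6-N7 bond order of 2.24 and an O4-C3 bond order of 1.48. That places the saddle point for me: the transition state is early. I also note the shape of the path: the path runs in one stage.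

Now the electrons. Partner A has given up 0.17 e of charge at the transition state, and partner B has taken up 0.17 e of charge at the transition state. S1 holds -0.16 e on S1 at the reactant end of the path, then -0.03 e on S1 at the transition state.

What does it cost to bend each partner into shape? I fix the energy convention here: what follows is electronic energy at B3LYP-D3(BJ)/def2-SVP in the gas phase wherever nothing else is named, with each barrier counted from the complex of the two partners. The electronic distortion energy of partner A at B3LYP-D3(BJ)/def2-SVP in the gas phase, 19.6 kcal/mol, is larger than that of partner B, 8.9 kcal/mol. Against that cost stands an electronic interaction energy of -30.2 kcal/mol between the two distorted partners at the transition state at B3LYP-D3(BJ)/def2-SVP in the gas phase.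

How high is the climb? The calculation gives a barrier in electronic energy above the complex of the two partners at B3LYP-D3(BJ)/def2-SVP in the gas phase that comes to 9.5 kcal/mol.

Where does the step end? It ends with a -20.6 kcal/mol reaction energy in electronic energy between the minima at the two ends of the path at B3LYP-D3(BJ)/def2-SVP in the gas phase. For steps much like this one the more reliable ωB97M-V/def2-TZVP puts the reaction energy about 12 kcal/mol lower than B3LYP-D3(BJ)/def2-SVP does, which would make it about -33 kcal/mol for this step.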